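Notes for later, one step, drawn in full: `C[N+:9]([C-:2](c1cccc(C#N)c1)[CH:8]=[CH2:4])=[CH2:1]>>C[N:9]1[C:2](c2cccc(C#N)c2)=[CH:8][CH2:4][CH2:1]1`. At the reacting atoms, C2 bears a phenyl ring with a cyano group meta to the attachment point, and N9 bears a methyl group. As drawn, from left to right, this step is a 1,5-electrocyclisation of a C-vinyl azomethine ylide.

The left side is one open-chain molecule with two formal charges, plus on N9 and minus on C2. Its five reacting atoms make up the chain C1, N9, C2, C8, C4, and C1 and C4 at the two ends are both bare methylene carbons. C1 is double-bonded to N9, and C4 belongs to the vinyl group, double-bonded to C8. The right side is again one molecule, neutral as drawn, and those five atoms now form a five-membered ring. One bond forms: C1-C4 joins the two methylene ends and closes the ring. No pair of bonded atoms comes apart. N9-C1 drops to a single bond. C8-C4 drops to a single bond as well. C2-C8 rises to a double bond, and this is the one double bond in the new ring, with the cyano-bearing aryl group on its C2 end. The nitrogen N9 ends up neutral, a ring atom with three single bonds.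

Geometries, harmonic frequencies and energies are all computed at B3LYP-D3(BJ)/def2-SVP in the gas phase; both reaction energies are differences between the reactant and the product, each at its lowest located minimum, product side less reactant side; throughout this class one molecule becomes another; free energies are for ideal gases at 298.15 K, each species at 1 atm. This step's reaction energy: -37.9 kcal/mol in electronic energy, -35.2 kcal/mol in free energy; the correction is +2.7 kcal/mol. By itself the entropy term is +1.2 kcal/mol: no molecule is gained or lost, so little free motion is traded for vibration or back; beside the entropy term stands +1.5 kcal/mol of zero-point energy and thermal enthalpy. Leaving the class aside and counting all 14,077 computed steps in which one molecule becomes another, none larger than 26 non-hydrogen atoms, the corrections centre on a median of 0.0 kcal/mol, with four in five between -1.7 kcal/mol and +2.8 kcal/mol; a step of an unknown class can go by its electronic reaction energy alone, give or take 2.8 kcal/mol. In this one class 124 steps are counted: median correction +2.7 kcal/mol, four fifths of them between +2.1 kcal/mol and +3.2 kcal/mol; this step lies inside that range. With the class known, add 2.7 kcal/mol to a further step's electronic reaction energy to get the one in free energy, with a margin of 0.6 kcal/mol, that range's farthest reach from its median; a margin here is on the correction alone, not on the reaction energy's own accuracy. On this step the coarser rule adds nothing: -37.9 kcal/mol against -35.2 kcal/mol computed, 2.7 kcal/mol apart, inside the coarser rule's margin of 2.8 kcal/mol. With the class's median, -37.9 kcal/mol plus 2.7 kcal/mol, the estimate for this step, -35.2 kcal/mol, meets the computed value to the tenth; on this step the class's rule is the closer of the two.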